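`C[Se@@:2](=[O:4])[CH2:8][CH2:7]C=O`

Three groups sit on the selenium atom Se2 of `C[Se@@:2](=[O:4])[CH2:8][CH2:7]C=O`: a methyl group, the oxygen O4, drawn with a double bond to Se2, and the methylene carbon C8 of a three-carbon chain. C8 bears two hydrogens and no other substituent. Next to it stands C7, a second methylene carbon, which carries the hydrogen H7 and a further hydrogen. The third carbon of the chain, bonded to C7, belongs to a formyl group, and the chain ends in an aldehyde. The reacting oxygen and the reacting hydrogen are linked through the atoms between them: O4 is bonded to Se2, Se2 to C8, C8 to C7, and C7 to H7. Selenium is drawn with a defined configuration in the reactant, and no stereocentre is drawn in either product. The reaction as drawn is `C[Se@@:2](=[O:4])[CH2:8][CH2:7]C=O>>C[Se:2][OH:4].O=C[CH:7]=[CH2:8]`. As drawn, from left to right, this step is a selenoxide syn elimination.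

Reading the two sides against each other gives the bond changes. Two molecules stand on the right. `C[Se:2][OH:4]` keeps the methyl group and O4 on Se2, now with a single bond between Se2 and O4, and O4 carries the former H7. `[CH2:8]=[CH:7]C=O` keeps the carbon chain with its formyl group, and C7 and C8 are joined by a double bond. One new bond forms: H7-O4. Two bonds break: H7-C7 and C8-Se2. C7-C8 rises to a double bond. No bond to the methyl group changes, and the formyl group stays bonded to C7 on both sides. H7 passes from carbon to oxygen within the one molecule, and the selenium fragment departs from C8 in the same step. The formyl group stands on C7, the carbon that gives up H7, and C7 ends as an alkene carbon attached directly to the aldehyde carbon. C8, the carbon that gives up selenium, ends as a terminal methylene group. In the transition state the carbonyl of the formyl group is s-cis to the forming C7-C8 double bond.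

At B3LYP-D3(BJ)/def2-SVP in the gas phase: electronic energies, counted from the minimum at the reactant end of the path; a bond's progress is the share made of its change in Wiberg bond order between the path's two ends. The step has a barrier of 9.1 kcal/mol and a reaction energy of -4.3 kcal/mol. At the saddle point H7-O4 measures 1.25 Å (bond order 0.44), H7-C7 measures 1.39 Å (bond order 0.43) and C8-Se2 measures 2.19 Å (bond order 0.69). At the saddle point the three forming and breaking bonds have come 40% of their way on the mean; its class, 73 steps computed alike, has a median of 46%, with eight of ten from 44% to 48%: this step lies under the lower end of that span. Of these steps the half with a reaction energy of -6.7 kcal/mol or under has its saddle points at a median of 46%, the other half at 47%: within a point of each other: in this class the two halves do not part; this step is of the less downhill half. Its class beside two others computed alike, in the order of their median reaction energies; each gives that median and the median of how far the bonds have come at the saddle points: 88 steps of the kind an allylboration of an aldehyde: -35.9 kcal/mol, 38%; 176 steps of the kind a 6 pi electrocyclic ring closure: -22.7 kcal/mol, 40%; this step's own class, 73 steps: -6.7 kcal/mol, 46%. Eight of ten or more of the steps of this step's class keep within 2 points of its median; allow for as much on a next step of the class.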